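Groups at the reacting atoms, read straight off the drawing: `CC[C:7]#[N+:2][N-:1]C.N#CC[N:6]=[CH2:5]>>CC[C:7]1=[N:2][N:1](C)[CH2:5][N:6]1CC#N`. C7 carries an ethyl group, N1 a methyl group and N6 a cyanomethyl group, while C5 is a bare methylene end. On the left partner, C7, N2 and N1 stand in a row: C7 is triple-bonded to N2, N2 has a formal plus charge and N1 a formal minus charge. On the right partner, N6 is double-bonded to C5, and the cyano group stands one methylene away from N6. As drawn, from left to right, this step is a 1,3-dipolar cycloaddition of a nitrile imine to an imine.

Now the bond bookkeeping. Two bonds form in the same step, and both join a carbon to a nitrogen. C7, at one end of the three-atom row, bonds to N6, giving the new bond C7-N6. N1, at the other end of the row, bonds to C5, giving the new bond N1-C5. As drawn, C7-N2 goes from a triple bond to a double bond, and N6-C5 drops to a single bond. The link between N2 and N1 is drawn as a single bond on both sides. Nothing is drawn as breaking, and the ethyl, methyl and cyanomethyl groups come through intact.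

The product is a ring of five atoms, which reads C7, N2, N1, C5, N6 and back to C7. In it, C7 holds the ethyl group, has its double bond to N2 and has a single bond to N6. N1 stands between N2 and C5 and holds the methyl group. C5 is now a methylene between two ring nitrogens, N1 and N6, and N6 holds the cyanomethyl group. The product carries no formal charges.

At the saddle point, the reacting atoms C7, N2, N1, C5 and N6 form a ring of five atoms. The two distances to watch are C7-N6 and N1-C5. How far along its path does this saddle point lie, and where does it stand among the steps of its class?

At B3LYP-D3(BJ)/def2-SVP in the gas phase: electronic energies, counted from the complex of the two partners; a bond's progress is the share made of its change in Wiberg bond order between the path's two ends. This step's barrier is 9.2 kcal/mol and its reaction energy -51.6 kcal/mol. The saddle point has C7-N6 at 2.32 Å (bond order 0.23) and N1-C5 at 2.11 Å (bond order 0.34). The 39 steps of its class, computed alike, have a median of 21% for how far the two forming bonds have come at the saddle point, and eight of ten lie between 19% and 24%; here it is 27% on the mean: this step lies over the upper end of that span. These steps split at their median reaction energy, -52.4 kcal/mol: the more downhill half has its saddle points at a median of 20%, the other half at 22%: 2 points apart, the more downhill half the less far along, but step by step the tie is weak (a correlation of +0.39 between reaction energy and progress; under +0.50): in this class the two halves do not part clearly; this step is of the less downhill half. Three classes, computed alike and ordered by their median reaction energies, each with that median and, behind it, the median of how far the bonds have come at its saddle points: this step's own class, 39 steps: -52.4 kcal/mol, 21%; 54 steps of the kind a transfer of two hydrogens from an amine borane to an imine: -19.8 kcal/mol, 38%; 54 steps of the kind a loss of dinitrogen from a diazirine to a carbene: +2.2 kcal/mol, 37%. In this step's class the bonds have come within 3 points of the class's median in eight of ten or more of the steps: so much to allow for on a next step of the class. At the more reliable ωB97M-V/def2-TZVP the median reaction energy for the loss of dinitrogen from a diazirine to a carbene would be about -3 kcal/mol in place of +2.2 kcal/mol, so over half of the steps counted for it are downhill, not uphill.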